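`CC[S+:9]([CH2:4][CH3:5])[CH-:2]c1cccc([N+](=O)[O-])c1`

Which bonds change in this step, and what does the calculation make of its two sides?

Good question, so let us read the drawing patiently, starting with the groups at the reacting atoms. The sulfur S9 carries an ethyl group, with C4 bonded to sulfur and C5 as the methyl end, and it also carries C2, a carbon that bears a phenyl ring with a nitro group in the meta position. Here is the step as drawn: `CC[S+:9]([CH2:4][CH3:5])[CH-:2]c1cccc([N+](=O)[O-])c1>>[CH2:5]=[CH2:4].CC[S:9][CH2:2]c1cccc([N+](=O)[O-])c1`

As drawn, from left to right, this step is an alpha',beta elimination of a free sulfonium ylide over five centres, the ylide carbon taking the beta hydrogen, giving an alkene and a sulfide.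

On the left stands one molecule, `CC[S+:9]([CH-:2]c1cccc([N+](=O)[O-])c1)[CH2:4][CH3:5]`, the sulfonium ylide, with a positive formal charge on S9 and a negative formal charge on C2. C2 holds one hydrogen there. C5 is a methyl carbon with three hydrogens, H5 among them, and C4 is a methylene carbon.

On the right stand two molecules. The first, `[CH2:5]=[CH2:4]`, is ethene, made up of C4 and C5. The second, `CC[S:9][CH2:2]c1cccc([N+](=O)[O-])c1`, is ethyl meta-nitrobenzyl sulfide, in which C2 is a benzylic methylene carbon with the former H5 as its second hydrogen.

New on the product side is the C2-H5 bond. Gone are the C5-H5 bond and the C4-S9 bond. C4-C5 rises to a double bond. S9 and C2 are both neutral on the right.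

Everything here is at B3LYP-D3(BJ)/def2-SVP in the gas phase, the geometries and harmonic frequencies too; a reaction energy here is the product side's energy less the reactant side's, taken between the separate, relaxed molecules of the two sides; throughout this class one molecule becomes two; 298.15 K, every species an ideal gas at 1 atm; the entropy term means minus the temperature times the entropy of the product side less that of the reactant side, so lost entropy shows as a plus.

A correction of -12.0 kcal/mol leads from this step's reaction energy of -17.6 kcal/mol in electronic energy to -29.6 kcal/mol in free energy.

The entropy term alone comes to -10.7 kcal/mol: two molecules move and turn freely where one did, and what was vibration is now free motion; beside the entropy term stands -1.3 kcal/mol of zero-point energy and thermal enthalpy.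

For the 8,900 computed steps of whatever class in which one molecule becomes two, the largest with 27 non-hydrogen atoms, the corrections have their median at -15.2 kcal/mol; -17.1 kcal/mol to -13.4 kcal/mol holds four in five; for a similar step of a class not counted here the rule by the count of molecules says: take 15.2 kcal/mol off its electronic reaction energy; margin 1.9 kcal/mol. That margin comes from the steps counted, most of which lose a small molecule, and does not hold for every class: many steps that split a molecule take off about 18 kcal/mol.

The 62 steps counted for this class have their median correction at -13.0 kcal/mol, and four in five of the corrections lie between -13.9 kcal/mol and -12.0 kcal/mol; this step lies at the upper end of that range.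

The class's own rule puts the reaction energy in free energy of a further step of the class at its electronic reaction energy less 13.0 kcal/mol, margin 1.0 kcal/mol, and at least four in five of the counted corrections lie that near the median; the two margins come from how far the corrections scatter; the error of the level itself is in neither.

For this step the count of molecules alone leads to -32.8 kcal/mol, the calculation to -29.6 kcal/mol: a gap of 3.2 kcal/mol, outside the count's margin of 1.9 kcal/mol.

The class's rule yields -17.6 kcal/mol less 13.0 kcal/mol, that is -30.6 kcal/mol, and leaves 1.0 kcal/mol to the computed -29.6 kcal/mol: inside the class's margin of 1.0 kcal/mol; on this step the class's rule is the closer of the two.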